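`Fc1cccc([C@:5]23O[C@H:6]([CH:8]=[CH:7]2)[C:1](C(F)(F)F)=[C:4]3C(F)(F)F)c1>>Fc1cccc(-[c:5]2o[cH:6][cH:8][cH:7]2)c1.FC(F)(F)[C:1]#[C:4]C(F)(F)F`

`COC(=O)C[C@:5]12O[C@H:6]([CH:8]=[CH:7]1)[C:1](C(F)(F)F)=[C:4]2C(F)(F)F>>COC(=O)C[c:5]1o[cH:6][cH:8][cH:7]1.FC(F)(F)[C:1]#[C:4]C(F)(F)F`

As drawn, from left to right, either reaction is a retro-Diels-Alder loss of an alkyne from a 7-oxanorbornadiene to a furan.

One bicyclic core is common to the 3-fluorophenyl member and the (methoxycarbonyl)methyl member. An oxygen atom bridges the bridgehead carbons C5 and C6, which are also joined by two carbon bridges of two atoms each. In one bridge, C7 stands on C5 and C8 on C6, with a double bond between them. In the other, C4 stands on C5 and C1 on C6, again with a double bond between them, and each of these two atoms bears a trifluoromethyl group. C6 carries a hydrogen atom. In both reactions two bonds break, C5-C4 and C6-C1, and no bond forms between atoms that were apart. In the drawing, C5-C7 rises to a double bond, C8-C6 rises to a double bond, C7-C8 drops to a single bond, and C1-C4 rises to a triple bond. The one group that is changed stands directly on C5, an atom of the breaking bond C5-C4. In the 3-fluorophenyl member it is a benzene ring with a fluorine atom meta to the ring carbon bound to C5. In the (methoxycarbonyl)methyl member it is a methylene carbon bound to C5 and to the carbonyl carbon of a methyl ester. The oxygen bridge becomes the ring oxygen of a furan, whose five ring atoms include C5, C7, C8 and C6, and the changed group remains on C5, next to that oxygen. The second product, in both reactions, is the alkyne with a trifluoromethyl group on each of C1 and C4.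

Both members' barriers are counted from the reactant at its lowest located minimum; gaps of 1.0 kcal/mol or less are left uncalled; the level B3LYP-D3(BJ)/def2-SVP and the gas phase apply to every barrier here; both kinds of energy are computed on one set of geometries, optimised at B3LYP-D3(BJ)/def2-SVP, with the harmonic frequencies from there; the free energies are for 298.15 K, each molecule taken as an ideal gas at 1 atm. In electronic energy the barrier is 28.6 kcal/mol for the 3-fluorophenyl member and 32.5 kcal/mol for the (methoxycarbonyl)methyl member; the gap is 3.9 kcal/mol, and the lower barrier is the 3-fluorophenyl member's. In free energy the calculation gives 25.6 kcal/mol for the 3-fluorophenyl member and 29.1 kcal/mol for the (methoxycarbonyl)methyl member; between the two lies a gap of 3.5 kcal/mol, the 3-fluorophenyl member being the lower. Going from electronic energy to free energy, the barrier of the 3-fluorophenyl member moves by -3.0 kcal/mol, that of the (methoxycarbonyl)methyl member by -3.4 kcal/mol: the gap (the (methoxycarbonyl)methyl member's barrier less the 3-fluorophenyl member's) goes from +3.9 kcal/mol to +3.5 kcal/mol and so moves by 0.4 kcal/mol. Over 202 counted pairs, made of 157 reactions of this class, by size, the median move is 3.7 kcal/mol for a barrier and 0.2 kcal/mol for a gap, and eight gaps of ten move by 0.5 kcal/mol or less; of the 95 pairs whose gap is called in electronic energy, the order in free energy is the same in 82, the reverse in none and too close to call in 13; this pair is one of those counted. Should a further pair of this class come up, the gap in free energy is usually found within 0.5 kcal/mol of the gap in electronic energy; against a gap's 0.2 kcal/mol, a barrier's own median move is 3.7 kcal/mol: twice as much or more; how true the harmonic treatment is lies outside these numbers. This pair's own move of the gap, 0.4 kcal/mol, lies within the 0.5 kcal/mol that covers eight cases of ten; the order of the two holds, with the 3-fluorophenyl member the lower in electronic energy as in free energy.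

How often such an estimate holds was counted on some computed cases of the class; for further cases it may hold less often.

On the same geometries the more reliable ωB97M-V/def2-TZVP gives electronic barriers of 35.7 kcal/mol for the 3-fluorophenyl member and 38.2 kcal/mol for the (methoxycarbonyl)methyl member.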